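`COC[C:7]1=[CH:9][CH2:3][N:6]=[N:2][C@H:1]1c1ccccc1`

C1 of `COC[C:7]1=[CH:9][CH2:3][N:6]=[N:2][C@H:1]1c1ccccc1` carries the phenyl group and one hydrogen, and it is bonded to N2 on one side and to C7 on the other. C7 carries the methoxymethyl group and stands in a double bond to C9, which bears one hydrogen. C3 is a methylene carbon between C9 and N6, and N6 is joined to N2 by a double bond. The molecule is a six-membered ring with two adjacent nitrogen atoms, and each nitrogen is bonded to one saturated carbon. The phenyl group stands on one of these saturated carbons, and the methoxymethyl group stands on the alkene carbon next to it.

The step as drawn is `COC[C:7]1=[CH:9][CH2:3][N:6]=[N:2][C@H:1]1c1ccccc1>>COC/[C:7]([CH:9]=[CH2:3])=[CH:1]\c1ccccc1.[N:6]#[N:2]`. The right-hand side holds an open-chain diene and a molecule of dinitrogen, so the ring is lost. Setting the two sides against each other gives the changes bond by bond. C1-N2 breaks and C3-N6 breaks, which frees both nitrogen atoms from carbon. N2-N6 rises to a triple bond. In the carbon chain, C3-C9 rises to a double bond, C7-C1 rises to a double bond, and C9-C7 drops to a single bond. Every bond of the ring therefore changes in this one step, while no bond of the phenyl or methoxymethyl group changes. C3 ends as the methylene terminus of the diene and C1 as its phenyl-bearing terminus, and the methoxymethyl group stays on C7, an inner carbon of the diene. The stereocentre at C1 as drawn gives way to a carbon of the new C7-C1 double bond, and the drawn product has a defined geometry at that double bond.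

Each number in a solvent rests on single points at the gas-phase geometries, in electronic energy at B3LYP-D3(BJ)/def2-SVP, and is set against the gas phase; the barrier is counted from the minimum at the reactant end of the path; up to 0.5 kcal/mol counts as about the same. For this loss of dinitrogen from the ring, the calculation gives a barrier of 6.9 kcal/mol in the gas phase. For acetonitrile, the conductor-like model raises the barrier by 2.0 kcal/mol; SMD raises it by 2.5 kcal/mol. For toluene, the conductor-like model raises the barrier by 1.1 kcal/mol; SMD raises it by 1.3 kcal/mol. Of the two solvents in the conductor-like model, acetonitrile gives the higher barrier, by 0.9 kcal/mol. Charges are IAO charges. The labelled atoms are C1, C3, C7, C9, N2 and N6, the ring atoms of the reactant as drawn: at them C3-N6 and C1-N2 break, C3-C9 and C7-C1 rise to double bonds, N2-N6 rises to a triple bond and C9-C7 drops to a single bond. Signs aside, the labelled atoms bear about as much charge at the transition state as at the reactant end of the path. Take 100 steps computed alike whose labelled atoms bear about as much charge, signs aside, at the transition state: acetonitrile in the conductor-like model lowers the barrier in 46 of them, leaves it about the same in 36 and raises it in 18; this step is among the 18 with the higher barrier; in SMD acetonitrile raises this step's barrier.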